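Three bonds have to change in `C[S@@:9]([CH2:1][CH3:3])=[N:6]S(=O)(=O)c1ccoc1>>[CH2:3]=[CH2:1].C[S:9][NH:6]S(=O)(=O)c1ccoc1`: H3-N6 forms, while H3-C3 and C1-S9 break. The step drawn here, read from left to right, is a syn elimination of a sulfilimine over five centres, the nitrogen taking the beta hydrogen, giving an alkene and a sulfenamide. The reactant `[CH3:3][CH2:1][S@:9](C)=[N:6]S(=O)(=O)c1ccoc1` carries three partners on sulfur S9: a methyl group, an ethyl group bonded through its methylene carbon C1, and the doubly bonded nitrogen N6. C3 is the methyl end of that ethyl group and holds H3 among its three hydrogens. N6 bears a sulfonyl group, whose sulfur is bonded to two oxygens and to a furan ring. That ring has five atoms, one of them oxygen, and it is attached through a carbon that is not adjacent to the oxygen. The reactant is drawn with formal charges on neither S9 nor N6. The drawing gives S9 a defined configuration in the reactant and none in the sulfenamide. Two molecules stand on the product side. One, `[CH2:3]=[CH2:1]`, is ethene, made up of C1 and C3 with two hydrogens on each; C3-C1 rises to a double bond. The other, `C[S:9][NH:6]S(=O)(=O)c1ccoc1`, is the sulfenamide. Its S9 bears the methyl group and N6, and N6 has three single bonds, to S9, to the former H3 and to the sulfonyl sulfur. The sulfur-nitrogen bond is drawn double in the reactant and single in the sulfenamide. The comparison is of electronic energies in the gas phase; one set of geometries, optimised at B3LYP-D3(BJ)/def2-SVP, serves both levels; by reaction energy is meant the difference between the separate, relaxed molecules of the two sides. From B3LYP-D3(BJ)/def2-SVP to B3LYP-D3(BJ)/def2-TZVP this step's reaction energy goes from -0.1 kcal/mol to 4.8 kcal/mol; the shift is +4.9 kcal/mol; the reaction energy's sign turns between the two levels. Among the 39 steps counted for this class, the median shift is +3.2 kcal/mol and eight of ten fall between +2.1 kcal/mol and +4.9 kcal/mol; among those counted, this step lies at the upper end of that span. On a further step of the class, add 3.2 kcal/mol to its reaction energy at B3LYP-D3(BJ)/def2-SVP to estimate the one at B3LYP-D3(BJ)/def2-TZVP, usually to within 1.7 kcal/mol (how far the span above reaches from its median); that margin is on the change of level alone. On this step: -0.1 kcal/mol plus 3.2 kcal/mol gives 3.1 kcal/mol, against 4.8 kcal/mol at B3LYP-D3(BJ)/def2-TZVP, 1.7 kcal/mol away, inside the margin.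

How often such an estimate holds was counted on some computed cases of the class; for further cases it may hold less often.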